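Student: How does this small ring come open, and what does it take?

Tutor: Which bond gives way, and how high is the climb to that point? Start from the drawing: `C[Si](C)(C)[C@:2]1(C)[CH:3]=[CH:4][O:7]1>>C[Si](C)(C)/[C:2](C)=[CH:3]\[CH:4]=[O:7]`. The step drawn here, read from left to right, is a four-electron ring opening of a 2H-oxete.

The reactant is a four-membered ring. Its ring atoms are C2, C3, C4 and O7. C2 carries a methyl group and a trimethylsilyl group, and a single bond joins it to O7. C3 and C4 share the ring's double bond. In the product the ring is gone: O7-C2 breaks, O7-C4 rises to a double bond, C3-C2 rises to a double bond, and C4-C3 drops to a single bond. So one bond breaks and three change their order.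

That leaves some plain questions. How far has O7-C2 stretched at the saddle point? Do the three other bonds move in step with it? Which end of the breaking bond takes up charge?

Take the stretch. The optimised reactant has O7-C2 at 1.50 Å at the reactant end of the path, and the saddle point has O7-C2 at 2.03 Å at the transition state.

To follow each bond's progress we need one convention: by bond order is meant the Wiberg bond order in the IAO basis, by charge the IAO charge, at B3LYP-D3(BJ)/def2-SVP. O7-C2 has made 51% of its change in bond order at the transition state, with a bond order of 0.47 for O7-C2. The three other bonds show a bond order of 1.33 for O7-C4, a bond order of 1.19 for C3-C2 and a bond order of 1.56 for C4-C3. This is a central transition state.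

Now the two ends of the breaking bond. The oxygen end runs from -0.38 e on O7 at the reactant end of the path to -0.47 e on O7 at the transition state. The carbon end runs from -0.01 e on C2 at the reactant end of the path to 0.00 e on C2 at the transition state.

What does the path look like between the two minima? The path runs in one stage.

That brings us to the cost. Barriers are counted from the minimum at the reactant end of the path; unless something else is named they are given in electronic energy, in the gas phase, at ωB97M-V/def2-TZVP//B3LYP-D3(BJ)/def2-SVP. The ring opening needs a barrier of 23.0 kcal/mol in electronic energy above the minimum at the reactant end of the path at ωB97M-V/def2-TZVP//B3LYP-D3(BJ)/def2-SVP in the gas phase. The path ends at the open-chain product, with a reaction energy in electronic energy between the minima at the two ends of the path at ωB97M-V/def2-TZVP//B3LYP-D3(BJ)/def2-SVP in the gas phase that comes to -23.1 kcal/mol.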